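I start with the diene `[CH2:6]=[CH:7][C:4](=[CH2:2])OC(C)=O`. An acetoxy group sits on C4. C4 carries the methylene end C2 and is joined to C7, which carries the other methylene end C6. The partner is `C[N:1]=[O:5]`, a methyl group on N1 and a double bond from N1 to O5. The product `CC(=O)O[C:4]1=[CH:7][CH2:6][O:5][N:1](C)[CH2:2]1` is a six-membered ring. C2-N1 forms and C6-O5 forms. C4-C7 rises to a double bond. C2-C4 drops to a single bond, C7-C6 drops to a single bond, and N1-O5 drops to a single bond. The reacting atoms form a ring of six atoms at the saddle point, endo.

What would one expect without a computer? The forecaster reasoned that the oxygen substituent feeds the diene and puts its greatest weight on the methylene end next to the substituted carbon. It reasoned that nitrogen is the electrophilic end of the nitroso partner, so the pairing of ends should be the matched one and the climb should be easy. The forecaster argued that the nitrogen-oxygen pi bond is weak, so trading it and a carbon-carbon pi bond for two sigma bonds should release much energy.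

Now I need a convention: barriers are counted from the separated molecules; unless something else is named they are given in electronic energy, in the gas phase, at ωB97M-V/def2-TZVP//B3LYP-D3(BJ)/def2-SVP. For the saddle point I find a barrier in electronic energy above the separated molecules at ωB97M-V/def2-TZVP//B3LYP-D3(BJ)/def2-SVP in the gas phase that comes to 12.1 kcal/mol. On the height, the blind forecast of 11.5 kcal/mol for the barrier in electronic energy above the separated molecules at ωB97M-V/def2-TZVP//B3LYP-D3(BJ)/def2-SVP in the gas phase lies 0.6 kcal/mol under the calculated value and counts as a hit. The blind forecast of -35.0 kcal/mol for the reaction energy in electronic energy between the separate, relaxed molecules of the two sides at ωB97M-V/def2-TZVP//B3LYP-D3(BJ)/def2-SVP in the gas phase lies 0.9 kcal/mol under the calculated value and counts as a hit.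

I go through the kinds of energy. With zero-point energy I get a barrier in electronic energy with zero-point energy above the separated molecules at ωB97M-V/def2-TZVP//B3LYP-D3(BJ)/def2-SVP in the gas phase that comes to 14.1 kcal/mol. The next kind is a barrier in enthalpy above the separated molecules at ωB97M-V/def2-TZVP//B3LYP-D3(BJ)/def2-SVP in the gas phase that comes to 13.2 kcal/mol. Then comes a barrier in free energy (harmonic, 1 atm) above the separated molecules at ωB97M-V/def2-TZVP//B3LYP-D3(BJ)/def2-SVP in the gas phase that comes to 26.9 kcal/mol. Treating the low modes differently leaves a barrier in free energy (low modes after Grimme, 1 atm) above the separated molecules at ωB97M-V/def2-TZVP//B3LYP-D3(BJ)/def2-SVP in the gas phase that comes to 27.2 kcal/mol. The standard state of a free energy for dissolved species is a fixed molar concentration of each species, in place of a fixed gas pressure. On that state the calculation has a barrier in free energy (low modes after Grimme, 1 M) above the separated molecules at ωB97M-V/def2-TZVP//B3LYP-D3(BJ)/def2-SVP in the gas phase that comes to 25.3 kcal/mol.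

I keep the geometries and change the level: on the geometries optimised at B3LYP-D3(BJ)/def2-SVP, the saddle point's and those of the minima on both sides, the barrier in electronic energy above the separated molecules in the gas phase comes to 3.3 kcal/mol at B3LYP-D3(BJ)/def2-SVP, 9.6 kcal/mol at M06-2X/6-311+G(d,p), 9.9 kcal/mol at ωB97X-D/6-311+G(d,p), 8.6 kcal/mol at ωB97X-D/def2-SVP and 12.1 kcal/mol at ωB97M-V/def2-TZVP. Against the geometry's own level, going from B3LYP-D3(BJ)/def2-SVP to M06-2X/6-311+G(d,p)//B3LYP-D3(BJ)/def2-SVP, in electronic energy in the gas phase, raises the barrier, counted from the separated molecules, by 6.3 kcal/mol. Likewise, going from B3LYP-D3(BJ)/def2-SVP to ωB97X-D/6-311+G(d,p)//B3LYP-D3(BJ)/def2-SVP, in electronic energy in the gas phase, raises the barrier, counted from the separated molecules, by 6.6 kcal/mol. In the small basis, going from B3LYP-D3(BJ)/def2-SVP to ωB97X-D/def2-SVP//B3LYP-D3(BJ)/def2-SVP, in electronic energy in the gas phase, raises the barrier, counted from the separated molecules, by 5.3 kcal/mol.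

The media remain. Going from the gas phase to the SMD (solvation model based on density) continuum model of toluene at B3LYP-D3(BJ)/def2-SVP, in electronic energy, moves the barrier, counted from the separated molecules, by 0.3 kcal/mol, which counts as about the same. Going from the gas phase to the SMD (solvation model based on density) continuum model of acetonitrile at B3LYP-D3(BJ)/def2-SVP, in electronic energy, moves the barrier, counted from the separated molecules, by 0.2 kcal/mol, which counts as about the same.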